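`C[C:2](=[CH2:5])/[CH:3]=[CH:8]/Cl.CNC(=O)[CH:9]=[CH2:6]`

Six carbon atoms make up the ring in which the bonds change at the saddle point: C2, C3 and C8 together with C5 of the diene, C9 and C6 of the alkene. The diene `[CH2:5]=[C:2](C)/[CH:3]=[CH:8]/Cl` carries a methyl group on C2 and a chlorine atom on C8; its partner `[CH2:6]=[CH:9]C(=O)NC` bears the methylamide group on C9, while C6 is an unsubstituted methylene end. In labelled form the step is `C[C:2](=[CH2:5])/[CH:3]=[CH:8]/Cl.CNC(=O)[CH:9]=[CH2:6]>>CNC(=O)[C@H:9]1[C@@H:8](Cl)[CH:3]=[C:2](C)[CH2:5][CH2:6]1`.

The drawn structures fix what must happen. C5-C6 forms and C8-C9 forms, which closes the carbocycle of the product `CNC(=O)[C@@H:9]1[CH2:6][CH2:5][C:2](C)=[CH:3][C@@H:8]1Cl`. C5-C2 drops to a single bond, C3-C8 drops to a single bond and C6-C9 drops to a single bond, whereas C2-C3 rises to a double bond. The diene reacts in its s-cis form, and the saddle point located is the endo one. In the product the chlorine-bearing carbon C8 and the amide-bearing carbon C9 are neighbours, and both are stereocentres.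

All stationary points of this case were optimised at B3LYP-D3(BJ)/def2-SVP in the gas phase; the two remaining levels enter as single points on those structures. What this case can show is therefore limited: how the energies of one cycloaddition read at three levels. How high is the barrier at each of them? How does the reaction energy come out at each? By how much does each single-point level shift the barrier against the level of the optimisation?

A convention is needed for the energies: barriers are counted from the separated molecules; unless something else is named they are given in electronic energy, in the gas phase, at B3LYP-D3(BJ)/def2-SVP. For the barrier, with the saddle point and the minima on both sides kept as optimised at B3LYP-D3(BJ)/def2-SVP, the barrier in electronic energy above the separated molecules in the gas phase comes to 7.3 kcal/mol at B3LYP-D3(BJ)/def2-SVP, 5.9 kcal/mol at PBE0-D3(BJ)/def2-SVP and 15.6 kcal/mol at ωB97M-V/def2-TZVP.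

The reaction energies are treated separately. The optimisation level yields a reaction energy in electronic energy between the separate, relaxed molecules of the two sides at B3LYP-D3(BJ)/def2-SVP in the gas phase that comes to -48.7 kcal/mol. The next level in the series has a reaction energy in electronic energy between the separate, relaxed molecules of the two sides at PBE0-D3(BJ)/def2-SVP//B3LYP-D3(BJ)/def2-SVP in the gas phase that comes to -58.2 kcal/mol. The third entry is a reaction energy in electronic energy between the separate, relaxed molecules of the two sides at ωB97M-V/def2-TZVP//B3LYP-D3(BJ)/def2-SVP in the gas phase that comes to -48.8 kcal/mol.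

There remain the shifts of the barrier, taken in the same order of levels. As computed, in electronic energy in the gas phase, the change from B3LYP-D3(BJ)/def2-SVP to PBE0-D3(BJ)/def2-SVP//B3LYP-D3(BJ)/def2-SVP lowers the barrier, counted from the separated molecules, by 1.4 kcal/mol. For the other single-point level, in electronic energy in the gas phase, the change from B3LYP-D3(BJ)/def2-SVP to ωB97M-V/def2-TZVP//B3LYP-D3(BJ)/def2-SVP raises the barrier, counted from the separated molecules, by 8.3 kcal/mol.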